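Look at the two structures with me: `[H]/[N:1]=[N:5]/[C:2](N)([NH:9]C)[NH:7]C` becomes `C/[N:9]=[C:2](\N)[N:5]([NH2:1])[NH:7]C`. On seeing them, the forecaster thought of a shift of a nitrogen group coupled to the handing over of a hydrogen. What has to happen? You can read it off the drawings. N7 leaves C2, that is, N7-C2 breaks, and N5-N7 forms. H9 leaves N9, that is, N9-H9 breaks, and N1-H9 forms. The reacting atoms form a ring of six atoms at the transition state.

How did the forecaster go on from there? The forecaster reasoned that the product, with its chain of three linked nitrogens, should lie above the reactant in energy. It reasoned that the transition state would therefore look like the product, which is to say it expected a late one. For the migrating methylamino nitrogen, the forecaster pictured a lone pair bridging C2 and N5, and it expected the old bond from N7 to C2 to be largely broken and stretched well past a normal single bond. For the hydrogen, the forecaster assumed that H9 would cross the ring with its old bond to N9 only partly stretched. As to the cost, the forecaster argued that the amino groups on C2 should help the developing imine, but it expected the price of cutting a bond to carbon while building the nitrogen chain to remain high.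

Now to the geometry. Where does the migrating nitrogen stand? The reactant starts with an N7-C2 distance of 1.45 Å at the reactant end of the path, and the optimised saddle point has an N7-C2 distance of 1.75 Å at the transition state. For this bond, the forecast of 2.05 Å for N7-C2 is 0.30 Å longer than the calculated value. And the hydrogen? It begins with an N9-H9 distance of 1.02 Å at the reactant end of the path, and the saddle point shows an N9-H9 distance of 1.59 Å at the transition state. The forecast of 1.30 Å for N9-H9 is 0.29 Å shorter than the calculated value. On the receiving side you find an N1-H9 distance of 1.11 Å, beside an N5-N7 distance of 2.05 Å.

How far have the bonds come? A word on terms: by bond order is meant the Wiberg bond order in the IAO basis, by charge the IAO charge, at B3LYP-D3(BJ)/def2-SVP. For the hydrogen's two bonds, N9-H9 stands at 74% of its change in bond order at the transition state, and N1-H9 stands at 72% of its change in bond order. For the migrating nitrogen, N7-C2 stands at 50% of its change in bond order, and N5-N7 stands at 36% of its change in bond order. Over all of them, on average the four forming and breaking bonds stand at 58% of their change in bond order. On the place of the saddle point along the path, the blind forecast that the transition state would be late does not hold: the transition state is central.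

What moves in the imaginary mode? The structure has a single imaginary frequency of 537i cm-1, and of the stretching of the four forming and breaking bonds in the imaginary mode, N9-H9 makes up 69%.

That leaves the height. One convention: unless something else is named, an energy here is an electronic energy at ωB97M-V/def2-TZVP on geometries from B3LYP-D3(BJ)/def2-SVP in the gas phase, and a barrier is counted from the minimum at the reactant end of the path. In the calculation the step has a reaction energy in electronic energy between the minima at the two ends of the path at ωB97M-V/def2-TZVP//B3LYP-D3(BJ)/def2-SVP in the gas phase that comes to 8.6 kcal/mol. The climb to the saddle point comes out as a barrier of 57.6 kcal/mol in electronic energy above the minimum at the reactant end of the path at ωB97M-V/def2-TZVP//B3LYP-D3(BJ)/def2-SVP in the gas phase. Set against that number, the blind forecast of 45.0 kcal/mol for the barrier in electronic energy above the minimum at the reactant end of the path at ωB97M-V/def2-TZVP//B3LYP-D3(BJ)/def2-SVP in the gas phase lies 12.6 kcal/mol under the calculated value.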